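`CC(C)(c1cccc(Cl)c1)[C:8]#[CH:4].C[S:2][OH:7]>>CC(C)(c1cccc(Cl)c1)[C:8](=[CH2:4])[S@@:2](C)=[O:7]`

`CC(=O)OCC(C)(C)[C:8]#[CH:4].C[S:2][OH:7]>>CC(=O)OCC(C)(C)[C:8](=[CH2:4])[S@@:2](C)=[O:7]`

Taken from left to right as drawn, each of the two reactions is a syn addition of a sulfenic acid to an alkyne over five centres, giving the vinyl sulfoxide.

Both the 3-chlorophenyl member and the acetoxymethyl member have the same sulfenic acid on the left-hand side, `C[S:2][OH:7]`, in which S2 bears a methyl group and O7, and O7 bears H7. Its partner in each reaction is an alkyne with a terminal carbon, C4, and an inner carbon, C8. C8 is bonded to a quaternary carbon that carries two methyl groups. The right-hand side of each reaction is a single molecule, the vinyl sulfoxide. It has two bonds that the left-hand side lacks: C4-H7, with C4 now a methylene end, and C8-S2, with the sulfoxide sulfur now on C8. O7-H7 is gone. C4-C8 is a triple bond on the left-hand side and a double bond on the right-hand side. The sulfur-oxygen bond is drawn single on the left-hand side and double on the right-hand side. The changed group is the remaining substituent of the quaternary carbon. In the 3-chlorophenyl member it is a phenyl ring with a chlorine atom meta to the point of attachment; in the acetoxymethyl member it is a methylene carbon bearing the oxygen of an acetate. On both sides of each reaction the group stands on the quaternary carbon, and that carbon separates it from C8.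

A reaction energy is, for both members, the difference between the separate, relaxed molecules of the two sides, left-hand side subtracted from right-hand side; the structures of reactants and products were optimised once, at B3LYP-D3(BJ)/def2-SVP, and both levels use them; reaction energies are ranked with their signs, the more negative being the lower, and not ranked at 1.0 kcal/mol or less apart; the four reaction energies are electronic energies, computed for the gas phase.

The 3-chlorophenyl member has a reaction energy of -27.6 kcal/mol at B3LYP-D3(BJ)/def2-SVP, the acetoxymethyl member one of -27.5 kcal/mol: a difference of 0.1 kcal/mol, too close to call.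

The reaction energies at B3LYP-D3(BJ)/def2-TZVP are -32.4 kcal/mol (the 3-chlorophenyl member) and -30.7 kcal/mol (the acetoxymethyl member): a difference of 1.7 kcal/mol, and the 3-chlorophenyl member lies lower.

The acetoxymethyl member's reaction energy less the 3-chlorophenyl member's equals the energy of an exchange on paper, in which the acetoxymethyl member's reaction runs forwards and the 3-chlorophenyl member's backwards.

The 3-chlorophenyl member's reaction energy shifts by -4.8 kcal/mol between B3LYP-D3(BJ)/def2-SVP and B3LYP-D3(BJ)/def2-TZVP; the acetoxymethyl member's shifts by -3.2 kcal/mol: the difference goes from +0.1 kcal/mol to +1.7 kcal/mol, a change of 1.6 kcal/mol.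

From 200 reactions of this class 279 pairs were formed and counted: 0.5 kcal/mol is the median size of a difference's change, 5.9 kcal/mol that of a reaction energy's shift; in eight pairs out of ten the change is 1.2 kcal/mol or less; 191 pairs can be ranked at B3LYP-D3(BJ)/def2-SVP, and at B3LYP-D3(BJ)/def2-TZVP the ranking is unchanged in 155, reversed in none and lost, as too close, in 36; this pair is one of the pairs counted for the class.

Given a further pair from this class, estimate the difference at B3LYP-D3(BJ)/def2-TZVP by the one at B3LYP-D3(BJ)/def2-SVP; eight times out of ten the two lie within 1.2 kcal/mol; of the 191 ranked pairs the ranking survives in 155; a difference changes by 0.5 kcal/mol in the median, a reaction energy on its own shifts by 5.9 kcal/mol: at least twice as much; the 1.2 kcal/mol reflects how the differences scatter, not how accurate either level is.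

Held against that rule, this pair's difference changes by 1.6 kcal/mol, outside the rule's 1.2 kcal/mol; and a ranking is possible at B3LYP-D3(BJ)/def2-TZVP (the 3-chlorophenyl member lower) but not at B3LYP-D3(BJ)/def2-SVP.

How often such an estimate holds was counted on some computed cases of the class; for further cases it may hold less often.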